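`N#CC[C:4]1=[CH:9]CCC[C@H:5]1[N:6]=[N+:3]=[N-:8]`

The bonds at stake are N8-C9, to be made, and N6-C5, to be broken, in the reaction `N#CC[C:4]1=[CH:9]CCC[C@H:5]1[N:6]=[N+:3]=[N-:8]>>N#CC[C:4]1=[CH:5]CCC[C@@H:9]1[N:8]=[N+:3]=[N-:6]`. As drawn, from left to right, this step is a [3,3]-sigmatropic shift of an allylic azide (Winstein rearrangement). The two sides of this step are mirror images of one molecule, which a drawing without stereo marks does not show: the step is degenerate. The reactant is a cyclohexene ring whose double bond is C4-C9. C4 carries a cyanomethyl group, and C9 carries a single hydrogen. C5, the other ring neighbour of C4, is the stereocentre and bears one hydrogen and the azide group, attached through N6. Within the azide, N3 is the central nitrogen with the formal positive charge, and N8 is the terminal nitrogen with the formal negative charge. Three methylene groups complete the ring between C9 and C5. The labelled atoms run in one unbroken chain: N8, N3, N6, C5, C4, C9. In the product the azide group stands on C9 through N8, and C9 is the new stereocentre, with one hydrogen. C5-C4 rises to a double bond and C4-C9 drops to a single bond. N6 is now the terminal nitrogen and bears the formal negative charge. Measured from the reactant at its lowest located minimum, the two barriers share one level, B3LYP-D3(BJ)/def2-SVP in the gas phase, which also gave geometries and harmonic frequencies; in this class one molecule passes through the saddle point. Vibrations keep half a quantum each even at absolute zero: the zero-point energy; its change on the way to the saddle point goes into the barrier. For this step the calculation gives 24.7 kcal/mol in electronic energy and 23.3 kcal/mol with zero-point energy: its correction is -1.4 kcal/mol. Four in five of 141 counted steps of the class show a correction from -1.6 kcal/mol to -1.1 kcal/mol, median -1.3 kcal/mol; this step's correction lies inside that range. Taking 1.3 kcal/mol off the electronic barrier of each of these steps gave the one with zero-point energy to within 0.3 kcal/mol in at least four cases in five: the margin to keep. Checked on this step itself: 23.4 kcal/mol from the rule, 23.3 kcal/mol from the calculation, a distance of 0.1 kcal/mol, inside the margin.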